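The forecaster thought first of a hydrogen passed around a closed loop of reacting atoms within one molecule. The reactant is `CC(C)(N)CCC#CN`, with labels `C[C:6](N)([CH3:8])[CH2:7]C[C:2]#[C:3]N`. As drawn, C8 is a methyl carbon on C6, which also bears an amino group, and C7 is the methylene carbon next to C6. The chain runs from C7 through one further methylene carbon to the triple bond between C2 and C3, and C3 carries the second amino group. In the step, C3-H8 forms and C7-C2 forms, while C8-H8 breaks and C6-C7 breaks. The pieces left are `C=C(C)N` and `NC=C1CC1`, the second of which holds a three-membered ring as drawn.

The forecaster reasoned that the amino group on C6 should help the departing fragment. It reasoned that the amino group on C3 should make this carbon ready to accept the migrating hydrogen, which is probably mistaken, since in an ynamine the nucleophilic, proton-accepting carbon is the far one, here C2. The closure of a small ring and the bending of the triple bond were expected to work against the step. The forecaster judged that the exchange of bonds should cost energy overall, so that the transition state should look like the products. The hydrogen was therefore expected to stand closer to C3 than to C8 at that point, with the barrier expected to be high.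

The geometry comes before the energies. At the saddle point the reacting atoms form a ring of six atoms, and the vibrational analysis shows a single imaginary frequency of 785i cm-1. In that mode, C3-H8 makes up 55% of the stretching of the four forming and breaking bonds in the imaginary mode, and C8-H8 makes up 32% of the stretching of the four forming and breaking bonds in the imaginary mode. The hydrogen is the atom to locate next. On the accepting side, the optimised structure has C3-H8 measuring 1.53 Å at the transition state, set against C3-H8 measuring 1.10 Å at the product end of the path. The blind forecast of 1.35 Å for C3-H8 at the transition state is 0.18 Å shorter than the calculated value. On the side that gives the hydrogen up, the same structure has C8-H8 measuring 1.23 Å, set against C8-H8 measuring 1.10 Å at the reactant end of the path. As to this second length, the blind forecast of 1.45 Å for C8-H8 at the transition state is 0.22 Å longer than the calculated value. The two carbon-carbon distances of the loop complete the geometry, with C7-C2 measuring 1.93 Å and C6-C7 measuring 2.46 Å.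

Lengths alone leave open how far each bond has changed; for that question, the charges are IAO charges and the bond orders are of Wiberg's kind, in the IAO basis, at B3LYP-D3(BJ)/def2-SVP. By this count, C3-H8 has covered 30% of the way to its product bond order at the transition state, and C8-H8 has covered 34% of the way to its product bond order. For the carbon skeleton, C7-C2 has covered 46% of the way to its product bond order, and C6-C7 has covered 64% of the way to its product bond order. Over the whole loop, the four forming and breaking bonds have made 44% of their change in bond order on average. Regarding the place of the saddle point on the path, the blind forecast that the transition state would be late does not hold: the transition state is central.

What remains is the height of the climb. For the convention, energies are given in electronic energy at ωB97M-V/def2-TZVP//B3LYP-D3(BJ)/def2-SVP in the gas phase, unless something else is named, and a barrier is counted from the minimum at the reactant end of the path. Between the two ends, the calculation finds a reaction energy of 13.5 kcal/mol in electronic energy between the minima at the two ends of the path at ωB97M-V/def2-TZVP//B3LYP-D3(BJ)/def2-SVP in the gas phase. A check with another functional yields a barrier of 94.5 kcal/mol in electronic energy above the minimum at the reactant end of the path at M06-2X/def2-TZVP//B3LYP-D3(BJ)/def2-SVP in the gas phase. The reference method returns a barrier of 95.5 kcal/mol in electronic energy above the minimum at the reactant end of the path at ωB97M-V/def2-TZVP//B3LYP-D3(BJ)/def2-SVP in the gas phase. Against this value, the blind forecast of 60.0 kcal/mol for the barrier in electronic energy above the minimum at the reactant end of the path at ωB97M-V/def2-TZVP//B3LYP-D3(BJ)/def2-SVP in the gas phase lies 35.5 kcal/mol under the calculated value.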